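How high is the barrier of this step, and what exactly is that number counted from?

Let us take it patiently and start with the drawing: `CC/[N:4]=[N+:5](\C)[N-:3]C(C)=O.[CH:2]#[CH:1]>>CC[N:4]1[N:5](C)[N:3](C(C)=O)[CH:1]=[CH:2]1`. On the left-hand molecule, N3 carries a formal negative charge and an acetyl group. N5 stands in the middle of the chain with a formal positive charge and a methyl group, and N4 carries an ethyl group and a double bond to N5. In the other molecule, C1 and C2 each carry one hydrogen and nothing else. Two bonds must form, N4-C2 and N3-C1. As drawn, N4-N5 drops to a single bond, and C2-C1 goes from triple to double. The product is a five-membered ring of three nitrogens and two carbons.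

As drawn, from left to right, this step is a 1,3-dipolar cycloaddition of an azimine to an alkyne.

Now think as somebody with only these structures in hand. The forecaster reasoned that the acetyl group on N3 would pull electron density off that end and leave a tempered nucleophile. It expected bare acetylene to bring no electron-withdrawing group to pull the frontier orbitals closer; it reasoned that bending at both carbons would cost energy. The methyl and ethyl groups should give no strong electronic push. For the overall change, the forecaster judged that turning a weak alkyne pi bond into strong carbon-nitrogen bonds would offset the lost charge separation, which it mistook for a cost, though losing charge separation is in itself normally favourable. It thought that lone-pair repulsion among three adjacent nitrogens would temper the gain.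

Now we need an energy, and with it a convention: what follows is electronic energy at ωB97M-V/def2-TZVP on geometries from B3LYP-D3(BJ)/def2-SVP in the gas phase wherever nothing else is named, with each barrier counted from the separated molecules. The calculation gives a barrier of 14.6 kcal/mol in electronic energy above the separated molecules at ωB97M-V/def2-TZVP//B3LYP-D3(BJ)/def2-SVP in the gas phase. The blind forecast of 17.0 kcal/mol for the barrier in electronic energy above the separated molecules at ωB97M-V/def2-TZVP//B3LYP-D3(BJ)/def2-SVP in the gas phase came out 2.4 kcal/mol too high.

Next, ask where the count begins. The same saddle point also comes with a barrier of 20.2 kcal/mol in electronic energy above the complex of the two partners at ωB97M-V/def2-TZVP//B3LYP-D3(BJ)/def2-SVP in the gas phase. Counted from the complex of the two partners the barrier in electronic energy at B3LYP-D3(BJ)/def2-SVP in the gas phase is 7.5 kcal/mol higher than counted from the separated molecules. Keep basis-set superposition in mind: with a double-zeta basis, partners that sit close use each other's basis functions, so the complex and the saddle point both come out a few kcal/mol too low relative to the separated molecules.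

Now keep every geometry as it is and change only the method applied to it. The barrier in electronic energy above the separated molecules in the gas phase, always with the saddle point and the minima on both sides as optimised at B3LYP-D3(BJ)/def2-SVP, comes to 8.3 kcal/mol at B3LYP-D3(BJ)/def2-SVP, 14.5 kcal/mol at B3LYP/6-31G(d), 10.8 kcal/mol at M06-2X/6-31G(d), 11.3 kcal/mol at ωB97X-D/def2-SVP and 14.6 kcal/mol at ωB97M-V/def2-TZVP. Each of these can also be read as a shift. Going from B3LYP-D3(BJ)/def2-SVP to B3LYP/6-31G(d)//B3LYP-D3(BJ)/def2-SVP, in electronic energy in the gas phase, raises the barrier, counted from the separated molecules, by 6.2 kcal/mol. In the same way, going from B3LYP-D3(BJ)/def2-SVP to M06-2X/6-31G(d)//B3LYP-D3(BJ)/def2-SVP, in electronic energy in the gas phase, raises the barrier, counted from the separated molecules, by 2.6 kcal/mol. Likewise, going from B3LYP-D3(BJ)/def2-SVP to ωB97X-D/def2-SVP//B3LYP-D3(BJ)/def2-SVP, in electronic energy in the gas phase, raises the barrier, counted from the separated molecules, by 3.0 kcal/mol.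

That leaves the place where the step leads. The path ends with a -49.4 kcal/mol reaction energy in electronic energy between the minima at the two ends of the path at ωB97M-V/def2-TZVP//B3LYP-D3(BJ)/def2-SVP in the gas phase. The optimisation itself has a -50.5 kcal/mol reaction energy in electronic energy between the minima at the two ends of the path at B3LYP-D3(BJ)/def2-SVP in the gas phase. The step also carries a -66.3 kcal/mol reaction energy in electronic energy between the separate, relaxed molecules of the two sides at ωB97M-V/def2-TZVP//B3LYP-D3(BJ)/def2-SVP in the gas phase. On the overall energy, the blind forecast of -52.0 kcal/mol for the reaction energy in electronic energy between the separate, relaxed molecules of the two sides at ωB97M-V/def2-TZVP//B3LYP-D3(BJ)/def2-SVP in the gas phase came out 14.3 kcal/mol too high.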